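`N#CC[C:6](CC#N)=[S+:8][O-:3].FC(F)(F)C[C:2]#[CH:7]`

Two cyanomethyl groups sit on C6 in `N#CC[C:6](CC#N)=[S+:8][O-:3].FC(F)(F)C[C:2]#[CH:7]>>N#CC[C:6]1(CC#N)[S:8][O:3][CH:7]=[C:2]1CC(F)(F)F`, a trifluoroethyl group sits on C2, and C7 carries a hydrogen. Each cyanomethyl group puts a methylene between C6 and its cyano group, and a methylene also stands between C2 and the trifluoromethyl group. One molecule is a chain of three atoms centred on sulfur: C6 is double-bonded to S8, and S8 carries O3, with a formal positive charge on S8 and a formal negative charge on O3. C6 and O3 are the two ends of this chain. The other molecule is a fluorinated alkyne: C2 and C7 share the triple bond at the end of its chain, with C7 as the end carbon. The two molecules meet end to end: C6 bonds to C2, the substituted carbon of the alkyne, and O3 bonds to C7, the carbon with the hydrogen. With these two new bonds, C6-S8 drops to a single bond and C2-C7 goes from a triple to a double bond. No bond breaks outright in the drawing. What is new in the product is a ring of five atoms, closed through C6, S8, O3, C7 and C2. C6 now bears four single bonds, and S8 and O3 carry no formal charge.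

This reaction's class has a card (a summary in numbers, counted over reactions of one class), which rests on 36 reactions of our own computing; each is, as drawn, a 1,3-dipolar cycloaddition of a sulfine (a thiocarbonyl oxide) to an alkyne; they all pair a thiocarbonyl S-oxide with a terminal alkyne; of each the card counts the path that bonds the substituted carbon of the alkyne to the carbon end of the dipole. Measured from the separated molecules, every barrier here is an electronic energy at ωB97M-V/def2-TZVP//B3LYP-D3(BJ)/def2-SVP in the gas phase. The card's barriers have a median of 22.4 kcal/mol; eight of ten lie between 17.3 kcal/mol and 25.4 kcal/mol. With each member left out in turn, the median of the others misses its barrier by 3.2 kcal/mol on the mean and comes within two kcal/mol for 31% of them. This reaction's own estimate, made without it, is 21.8 kcal/mol. Computed for this reaction itself, the barrier is 23.0 kcal/mol. Held against the range that eight in ten of the card's barriers fill, this barrier lies inside it. At 1.2 kcal/mol too low, the estimate's miss is smaller than the card's mean error of 3.2 kcal/mol. At the saddle point, C6-C2 spans 2.26 Å to 2.40 Å over the card's middle eight tenths, is estimated at 2.31 Å and calculated at 2.33 Å; O3-C7 spans 1.99 Å to 2.11 Å over the card's middle eight tenths, is estimated at 2.05 Å and calculated at 2.10 Å.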